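`FC(F)(F)/[CH:6]=[CH:5]/COC/[CH:1]=[CH:2]/[CH:3]=[CH:8]/Cl`

A chlorine atom sits on C8, and a trifluoromethyl group sits on C6. C5 and C1 are tied to each other through a methylene, an oxygen and a second methylene. Two conjugated double bonds run from C1 through C2 and C3 to C8, and a third double bond joins C5 and C6. C2 and C3 carry one hydrogen each and no group. The reaction as drawn is `FC(F)(F)/[CH:6]=[CH:5]/COC/[CH:1]=[CH:2]/[CH:3]=[CH:8]/Cl>>FC(F)(F)[C@H:6]1[C@@H:5]2COC[C@H:1]2[CH:2]=[CH:3][C@H:8]1Cl`.

As drawn, from left to right, this step is an intramolecular Diels-Alder reaction.

Which bonds change? Two bonds form, C1-C5 and C8-C6. C2-C3 rises to a double bond, while C1-C2, C3-C8 and C5-C6 each drop to a single bond. The product has a five-membered ring holding the oxygen, fused to a six-membered ring of carbon atoms.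

Where was the saddle point found? The saddle point and the minima on both sides were optimised at B3LYP-D3(BJ)/def2-SVP, and the saddle point has a trans ring fusion. Every other level in this account is a single point on those geometries.

How high is the barrier at each level, and what reaction energy stands beside it? What follows is electronic energy at B3LYP-D3(BJ)/def2-SVP in the gas phase, with each barrier counted from the reactant at its lowest located minimum, wherever nothing else is named. The calculation arrives at a 23.8 kcal/mol barrier at B3LYP-D3(BJ)/def2-SVP in the gas phase, in electronic energy, above the reactant at its lowest located minimum. The product end of the path comes with a -32.4 kcal/mol reaction energy at B3LYP-D3(BJ)/def2-SVP in the gas phase, in electronic energy, between the reactant and the product, each at its lowest located minimum.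

Which numbers come with ωB97X-D/def2-SVP, where the basis set stays and the functional changes? On those geometries the step has a 27.4 kcal/mol barrier at ωB97X-D/def2-SVP//B3LYP-D3(BJ)/def2-SVP in the gas phase, in electronic energy, above the reactant at its lowest located minimum. Beside it stands a -39.8 kcal/mol reaction energy at ωB97X-D/def2-SVP//B3LYP-D3(BJ)/def2-SVP in the gas phase, in electronic energy, between the reactant and the product, each at its lowest located minimum. In electronic energy in the gas phase, the change from B3LYP-D3(BJ)/def2-SVP to ωB97X-D/def2-SVP//B3LYP-D3(BJ)/def2-SVP raises the barrier, counted from the reactant at its lowest located minimum, by 3.6 kcal/mol.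

Which numbers come with ωB97X-D/def2-TZVP, where the functional stays and the basis set changes? Here the step has a 30.6 kcal/mol barrier at ωB97X-D/def2-TZVP//B3LYP-D3(BJ)/def2-SVP in the gas phase, in electronic energy, above the reactant at its lowest located minimum. Its counterpart at the product end is a -32.6 kcal/mol reaction energy at ωB97X-D/def2-TZVP//B3LYP-D3(BJ)/def2-SVP in the gas phase, in electronic energy, between the reactant and the product, each at its lowest located minimum. In electronic energy in the gas phase, the change from B3LYP-D3(BJ)/def2-SVP to ωB97X-D/def2-TZVP//B3LYP-D3(BJ)/def2-SVP raises the barrier, counted from the reactant at its lowest located minimum, by 6.8 kcal/mol.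

Two other functionals remain with this basis set. What does PBE0-D3(BJ)/def2-TZVP give? On the same geometries the step has a 24.1 kcal/mol barrier at PBE0-D3(BJ)/def2-TZVP//B3LYP-D3(BJ)/def2-SVP in the gas phase, in electronic energy, above the reactant at its lowest located minimum. With it comes a -35.7 kcal/mol reaction energy at PBE0-D3(BJ)/def2-TZVP//B3LYP-D3(BJ)/def2-SVP in the gas phase, in electronic energy, between the reactant and the product, each at its lowest located minimum. In electronic energy in the gas phase, the change from B3LYP-D3(BJ)/def2-SVP to PBE0-D3(BJ)/def2-TZVP//B3LYP-D3(BJ)/def2-SVP moves the barrier, counted from the reactant at its lowest located minimum, by 0.3 kcal/mol: the two values count as about the same.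

And ωB97M-V/def2-TZVP? On those geometries again, the step has a 28.6 kcal/mol barrier at ωB97M-V/def2-TZVP//B3LYP-D3(BJ)/def2-SVP in the gas phase, in electronic energy, above the reactant at its lowest located minimum. The step ends with a -35.3 kcal/mol reaction energy at ωB97M-V/def2-TZVP//B3LYP-D3(BJ)/def2-SVP in the gas phase, in electronic energy, between the reactant and the product, each at its lowest located minimum. In electronic energy in the gas phase, the change from B3LYP-D3(BJ)/def2-SVP to ωB97M-V/def2-TZVP//B3LYP-D3(BJ)/def2-SVP raises the barrier, counted from the reactant at its lowest located minimum, by 4.8 kcal/mol.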